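`C/[CH:6]=[CH:7]/COC/[CH:4]=[CH:8]/[CH:1]=[CH:2]/Cl`

Start with what sits where. The chain ends in a chlorine on C2, and C2 is joined by a double bond to C1. C1 links to C8, and C8 is double-bonded to C4. C4 carries a methylene group, which leads through an oxygen to a second methylene on C7. C7 is double-bonded to C6, and C6 carries a methyl group. The reaction as drawn: `C/[CH:6]=[CH:7]/COC/[CH:4]=[CH:8]/[CH:1]=[CH:2]/Cl>>C[C@@H:6]1[C@H:7]2COC[C@@H:4]2[CH:8]=[CH:1][C@@H:2]1Cl`. The step drawn here, read from left to right, is an intramolecular Diels-Alder reaction. C4-C7 forms and C2-C6 forms. C8-C1 rises to a double bond. C4-C8 drops to a single bond. C1-C2 drops to a single bond. C7-C6 drops to a single bond. The drawn product has a six-membered carbocycle fused to a five-membered ring that holds the oxygen.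

The forecaster reasoned that the chlorine on C2 and the methyl on C6 would be weak influences, so the barrier should get no strong help from them. It thought the tether would keep the barrier in an ordinary range for an unactivated pair. The forecaster expected C4-C7 to lead C2-C6. The tether should hold C4 and C7 close, and C2-C6 should be delayed because it joins the two substituted termini. The forecaster pictured a single transition state with no intermediate, so the reaction should run in one stage. It judged that both bonds would be moderately made at that point and far from complete, so the transition state should sit central.

Now the calculation. What follows is electronic energy at B3LYP-D3(BJ)/def2-SVP in the gas phase, with each barrier counted from the minimum at the reactant end of the path, wherever nothing else is named. By bond order is meant the Wiberg bond order in the IAO basis.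

Where on the path does the transition state lie? The transition state lies at 46% of the stretch of the path in which the bonds change. Take C4-C7 and C2-C6 there: 46% of the way along the stretch of the path in which the bonds change, the electronic energy at B3LYP-D3(BJ)/def2-SVP in the gas phase lies 18.9 kcal/mol above the minimum at the reactant end of the path; C4-C7 measures 2.12 Å (bond order 0.39), C2-C6 measures 2.38 Å (0.32). The climb comes out as a 24.0 kcal/mol barrier at ωB97M-V/def2-TZVP//B3LYP-D3(BJ)/def2-SVP in the gas phase, in electronic energy, above the minimum at the reactant end of the path. Beside it the calculation has an 18.9 kcal/mol barrier at B3LYP-D3(BJ)/def2-SVP in the gas phase, in electronic energy, above the minimum at the reactant end of the path. The blind forecast of 24.0 kcal/mol for the barrier in electronic energy above the minimum at the reactant end of the path at B3LYP-D3(BJ)/def2-SVP in the gas phase turned out 5.1 kcal/mol too high. On the shape of the path, the blind forecast that the path would run in one stage holds: the path runs in one stage. The blind forecast that the transition state would be central does not hold: the two forming bonds have made 36% of their change in bond order at the transition state, on average: by that measure (under 40% early, over 60% late) it is early; where it lies on the way, in per cent of the stretch, is another measure.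

Which of the two forming bonds moves first? C4-C7 reaches half of its change at 52% of the stretch of the path in which the bonds change, and C2-C6 reaches half of its change at 57% of that stretch. The blind forecast that C4-C7 would change before C2-C6 along the path has the numbers leaning its way: they put C4-C7 ahead, though not by enough on every measure for a firm call.

Then back to C4-C7 and C2-C6: 98% of the way along the stretch of the path in which the bonds change, the electronic energy at B3LYP-D3(BJ)/def2-SVP in the gas phase lies 17.3 kcal/mol below the minimum at the reactant end of the path; C4-C7 measures 1.60 Å (bond order 0.93), C2-C6 measures 1.79 Å (0.88). The point at 98% of that stretch is not the path's end: its energy stands 12.9 kcal/mol above the minimum at the product end of the path. The step as a whole has a reaction energy of -30.2 kcal/mol at B3LYP-D3(BJ)/def2-SVP in the gas phase, in electronic energy, between the minima at the two ends of the path.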